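What has to be made and broken in `O=C1CC[N+:3](=[CH2:4])[N-:5]1.C[CH:1]=[CH2:2]>>C[C@@H:1]1[N:5]2C(=O)CC[N:3]2[CH2:4][CH2:2]1`? Two bonds form, C4-C2 and N5-C1. C4-N3 drops to a single bond, and C2-C1 drops to a single bond. The step drawn here, read from left to right, is a 1,3-dipolar cycloaddition of an azomethine imine to an alkene.

A sceptic asks what has to be known before any energy of this step means anything, and the structures come ahead of the energies. The saddle point, of exo shape, and the minima on both sides were optimised at B3LYP-D3(BJ)/def2-SVP in the gas phase; every other level here is a single point on those geometries. How high is the barrier at the geometry's own level? What does each single point give for it? And how far does each lie from the geometry's own number?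

From here on, what follows is electronic energy at B3LYP-D3(BJ)/def2-SVP in the gas phase, with each barrier counted from the separated molecules, wherever nothing else is named. The calculation puts the step at a barrier of 3.5 kcal/mol at B3LYP-D3(BJ)/def2-SVP in the gas phase, in electronic energy, above the separated molecules. One number leaves the sceptic unsatisfied, and the others come next, one at a time. The opening entry is a barrier of 11.1 kcal/mol at B3LYP/6-31G(d)//B3LYP-D3(BJ)/def2-SVP in the gas phase, in electronic energy, above the separated molecules. Next comes a barrier of 6.6 kcal/mol at M06-2X/6-311+G(d,p)//B3LYP-D3(BJ)/def2-SVP in the gas phase, in electronic energy, above the separated molecules. Then there is a barrier of 9.0 kcal/mol at M06-2X/def2-TZVP//B3LYP-D3(BJ)/def2-SVP in the gas phase, in electronic energy, above the separated molecules. The closing entry is a barrier of 5.7 kcal/mol at PBE0-D3(BJ)/def2-TZVP//B3LYP-D3(BJ)/def2-SVP in the gas phase, in electronic energy, above the separated molecules.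

What of the whole step, from the two reactants to `C[C@H]1CCN2CCC(=O)N12`? At the geometry's own level the calculation finds a reaction energy of -44.6 kcal/mol at B3LYP-D3(BJ)/def2-SVP in the gas phase, in electronic energy, between the separate, relaxed molecules of the two sides. The single points, in their former sequence, begin with a reaction energy of -37.4 kcal/mol at B3LYP/6-31G(d)//B3LYP-D3(BJ)/def2-SVP in the gas phase, in electronic energy, between the separate, relaxed molecules of the two sides. Next stands a reaction energy of -46.6 kcal/mol at M06-2X/6-311+G(d,p)//B3LYP-D3(BJ)/def2-SVP in the gas phase, in electronic energy, between the separate, relaxed molecules of the two sides. After it comes a reaction energy of -43.9 kcal/mol at M06-2X/def2-TZVP//B3LYP-D3(BJ)/def2-SVP in the gas phase, in electronic energy, between the separate, relaxed molecules of the two sides. The series closes with a reaction energy of -46.7 kcal/mol at PBE0-D3(BJ)/def2-TZVP//B3LYP-D3(BJ)/def2-SVP in the gas phase, in electronic energy, between the separate, relaxed molecules of the two sides.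

That leaves the open question of distance, and the sceptic takes it level by level, back at the barrier. Beginning again at the top of the series, in electronic energy in the gas phase, the change from B3LYP-D3(BJ)/def2-SVP to B3LYP/6-31G(d)//B3LYP-D3(BJ)/def2-SVP raises the barrier, counted from the separated molecules, by 7.6 kcal/mol. For the next single point, in electronic energy in the gas phase, the change from B3LYP-D3(BJ)/def2-SVP to M06-2X/6-311+G(d,p)//B3LYP-D3(BJ)/def2-SVP raises the barrier, counted from the separated molecules, by 3.1 kcal/mol. Then, in electronic energy in the gas phase, the change from B3LYP-D3(BJ)/def2-SVP to M06-2X/def2-TZVP//B3LYP-D3(BJ)/def2-SVP raises the barrier, counted from the separated molecules, by 5.5 kcal/mol. Finally, in electronic energy in the gas phase, the change from B3LYP-D3(BJ)/def2-SVP to PBE0-D3(BJ)/def2-TZVP//B3LYP-D3(BJ)/def2-SVP raises the barrier, counted from the separated molecules, by 2.2 kcal/mol.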